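How high is the barrier of this step, and how much does that number depend on the level of theory?

Let us begin with the drawn structures, in the reaction `C[C-:5](C#N)[NH+:8]=[CH2:6].C[CH3:7]>>C[CH:5](C#N)[NH:8][CH2:6][CH2:7]C`. In `C[C-:5](C#N)[NH+:8]=[CH2:6]`, C5 carries a formal negative charge, a methyl group and a cyano group, and it is bonded to N8, which carries a formal positive charge and one hydrogen. N8 is joined by a double bond to C6, a methylene end. The other reactant, `C[CH3:7]`, has C7, which bears a methyl group and the hydrogen H7.

Now compare both sides of the arrow. H7 ends on C5, and C7 ends on C6. So C5-H7 forms, C6-C7 forms, C7-H7 breaks and C6-N8 drops to a single bond. All four changes belong to one step, which ends in `C[CH:5](C#N)[NH:8][CH2:6][CH2:7]C`.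

The saddle point of this step and the minima on both sides were optimised at B3LYP-D3(BJ)/def2-SVP in the gas phase. Every other level here is a single point on those geometries. That leaves two questions for you to keep in mind. How high does the saddle point lie above the two separated reactants? And what does a single point at another level give for that height?

What follows is electronic energy at B3LYP-D3(BJ)/def2-SVP in the gas phase wherever nothing else is named, with each barrier counted from the separated molecules. For the first question, the calculation finds a 43.3 kcal/mol barrier in electronic energy above the separated molecules at B3LYP-D3(BJ)/def2-SVP in the gas phase.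

Now for the second question. Keeping the structures as they are, we arrive at a 44.4 kcal/mol barrier in electronic energy above the separated molecules at M06-2X/def2-TZVP//B3LYP-D3(BJ)/def2-SVP in the gas phase. In electronic energy in the gas phase, the change from B3LYP-D3(BJ)/def2-SVP to M06-2X/def2-TZVP//B3LYP-D3(BJ)/def2-SVP raises the barrier, counted from the separated molecules, by 1.1 kcal/mol. One further single point remains, and it yields a 42.2 kcal/mol barrier in electronic energy above the separated molecules at ωB97M-V/def2-TZVP//B3LYP-D3(BJ)/def2-SVP in the gas phase.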